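Picture what the forecaster had in front of it: the structures and the list of changing bonds, and no number from any calculation. Here is the reaction as drawn: `c1(ccc(C#N)cc1)C(=O)Sc1c(nccc1)[C@@]([O-:9])(OCC(F)(F)F)[NH+:1]1CCCC1.[c:10]1(=[O:5])cccc[nH:6]1>>[N:1]1([C@@](OCC(F)(F)F)([OH:9])c2ncccc2SC(c2ccc(cc2)C#N)=O)CCCC1.c1[c:10]([n:6]ccc1)[OH:5]`. What happens here is a proton relay via 2-pyridone that turns a zwitterionic tetrahedral adduct into the neutral one.

What can you read off the drawing? On the left, the tetrahedral carbon bears O9 with a formal negative charge and N1 with a formal positive charge, and N1 carries H1. Beside it, the pyridone has H6 on its ring atom N6 and O5 double-bonded to C10. Two bonds form, O9-H6 and H1-O5. Two bonds break, N1-H1 and N6-H6. In the products, O9 and O5 each bear a hydrogen and N1 is neutral.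

What would you say from that alone? The forecaster reasoned that separated charges on atoms bonded to the same carbon would be badly unstabilised. It expected O9 to remain a strong base and the proton on N6 to be fairly acidic. N1 should be a fairly acidic centre as well. The forecaster expected short contacts on both sides of the reactants, with very little heavy-atom reorganisation needed. It concluded that the barrier would be low.

And how would the two protons share the work? The forecaster thought the two motions would be concerted but asynchronous. It argued that the alkoxide would be the driving force. It expected H6 to run ahead of H1. It judged that O9-H6 would be only slightly stretched from a normal hydroxyl bond and that N6-H6 would be strongly stretched.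

Now to the calculation. Behind energies and geometries stands a neural network potential named OrbMol v2. Values are gas-phase electronic energy, counted from the minimum at the start of the path, if nothing else is said; in that minimum the molecules lie together as a single complex.

How high is the step? The calculation shows a 5.9 kcal/mol barrier. The blind guess of 3.0 kcal/mol for the barrier lies 2.9 kcal/mol under the calculated value. And the step as a whole? It comes to a -1.4 kcal/mol reaction energy between the two end minima, the products staying together as one complex. One starting conformer stands behind the barrier.

Turn next to the geometry, and take H1. You see N1-H1 measuring 1.04 Å at the start of the path and N1-H1 measuring 1.18 Å in the transition structure. On the side of the pyridone you have H1-O5 at 1.33 Å at the transition state and H1-O5 measuring 1.00 Å at the product end of the path. The bond orders are Wiberg's, by GFN2-xTB. For this proton the computed structure gives an N1-H1 bond order of 0.55 at the transition state and an H1-O5 bond order of 0.33, alongside an O5-C10 bond order of 1.34.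

Now H6. Its two contacts show an O9-H6 bond order of 0.50 and an N6-H6 bond order of 0.36. On the oxygen side you read O9-H6 measuring 0.99 Å at the end of the path and O9-H6 measuring 1.15 Å at the transition state. The guess of 1.12 Å for O9-H6 is 0.03 Å shorter than the calculated value. On the nitrogen side you find an N6-H6 length of 1.05 Å at the path's start and N6-H6 measuring 1.34 Å in the transition structure. The guess of 1.40 Å for N6-H6 is 0.06 Å longer than the calculated value. The potential aims to copy ωB97M-V in def2-TZVPD. The energy of the saddle point was lowered by three tenths of a kcal/mol, to match DFT on related steps.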